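Student: How much does the computed barrier of this step depend on the level of theory?

Tutor: Start with the drawing and with the groups on the reacting atoms: `C[C:9]1=[CH:3][CH:10]=[CH:7][CH2:4][S:8](=O)(=O)[CH2:5]1>>C[C:9](/[CH:3]=[CH:10]\[CH:7]=[CH2:4])=[CH2:5].O=[S:8]=O`. On the left, S8 carries two oxygens and sits between two methylene groups, C4 and C5. C5 is bonded to C9, which bears the methyl group, and C4 is bonded to C7. These atoms belong to a seven-membered ring that also holds C3 and C10, with double bonds drawn at C3-C9 and C7-C10. On the right, S8 stands apart with its two oxygens, and the carbons form an open chain. So two bonds break, C4-S8 and C5-S8. C4-C7, C10-C3 and C9-C5 each rise to a double bond, while C7-C10 and C3-C9 each drop to a single bond. As drawn, from left to right, this step is a cheletropic loss of sulfur dioxide from a 2,7-dihydrothiepine 1,1-dioxide to a hexa-1,3,5-triene whose middle double bond is cis along the chain.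

The saddle point and the minima on both sides were optimised at B3LYP-D3(BJ)/def2-SVP in gas phase. Every other level is a single point on those geometries: the atoms stay where the optimisation left them, and only the energy is worked out anew. That leaves two open questions. How far does each other level shift the barrier? And how high is the barrier at each of them?

For the numbers, what follows is electronic energy at B3LYP-D3(BJ)/def2-SVP in the gas phase wherever nothing else is named, with each barrier counted from the reactant at its lowest located minimum.

Let us take the shifts one at a time. Begin with the level that changes the basis set and carries no dispersion term. In electronic energy in the gas phase, the change from B3LYP-D3(BJ)/def2-SVP to B3LYP/6-31G(d)//B3LYP-D3(BJ)/def2-SVP raises the barrier, counted from the reactant at its lowest located minimum, by 1.6 kcal/mol. Now put the dispersion term back on that same basis set. In electronic energy in the gas phase, the change from B3LYP-D3(BJ)/def2-SVP to B3LYP-D3(BJ)/6-31G(d)//B3LYP-D3(BJ)/def2-SVP raises the barrier, counted from the reactant at its lowest located minimum, by 2.6 kcal/mol. The remaining level returns to the original basis set and brings in another functional. In electronic energy in the gas phase, the change from B3LYP-D3(BJ)/def2-SVP to PBE0-D3(BJ)/def2-SVP//B3LYP-D3(BJ)/def2-SVP raises the barrier, counted from the reactant at its lowest located minimum, by 8.3 kcal/mol.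

With the shifts in hand, we can turn to the heights themselves, in the same order of levels. The barrier in electronic energy above the reactant at its lowest located minimum in the gas phase, always with the saddle point and the minima on both sides as optimised at B3LYP-D3(BJ)/def2-SVP, comes to 20.0 kcal/mol at B3LYP-D3(BJ)/def2-SVP, 21.6 kcal/mol at B3LYP/6-31G(d), 22.6 kcal/mol at B3LYP-D3(BJ)/6-31G(d) and 28.3 kcal/mol at PBE0-D3(BJ)/def2-SVP.

There is one more quantity to ask about, and it concerns the two ends of the step. What energy separates the reactant from the two products once each molecule stands apart and relaxed? At the geometry's own level, the step carries a 15.6 kcal/mol reaction energy in electronic energy between the separate, relaxed molecules of the two sides at B3LYP-D3(BJ)/def2-SVP in the gas phase. Next in the same order comes a 9.4 kcal/mol reaction energy in electronic energy between the separate, relaxed molecules of the two sides at B3LYP/6-31G(d)//B3LYP-D3(BJ)/def2-SVP in the gas phase. Then comes an 18.6 kcal/mol reaction energy in electronic energy between the separate, relaxed molecules of the two sides at B3LYP-D3(BJ)/6-31G(d)//B3LYP-D3(BJ)/def2-SVP in the gas phase. The remaining entry is a 26.9 kcal/mol reaction energy in electronic energy between the separate, relaxed molecules of the two sides at PBE0-D3(BJ)/def2-SVP//B3LYP-D3(BJ)/def2-SVP in the gas phase. Outside that comparison, ωB97M-V/def2-TZVP, which benchmarks usually find more accurate, gives this step a barrier of 37.4 kcal/mol and a reaction energy of +23.7 kcal/mol on the same geometries.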